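Which bonds does the step below make and change, where does it stand in its class, and what margin goes with a further step of that class? In `C[c:11]1[n:4][n:1][cH:5][n:2][n:7]1.COC[C:3](C)=[CH2:10]>>COC[C@@:3]1(C)[C@:11]2(C)[N:4]=[N:1][C@@H:5]([N:2]=[N:7]2)[CH2:10]1`, a methyl group sits on C11 and a hydrogen on C5, while C3 bears a methyl group and a methoxymethyl group and C10 is a methylene end. As drawn, from left to right, this step is a Diels-Alder reaction of an azine with an alkene. The azine is a six-membered ring of two carbons and four nitrogens. The alkene carries its double bond between C3 and C10, and the oxygen of its methoxymethyl group is one carbon removed from C3. On the product side, C11-C3 forms and C5-C10 forms, two new bonds that join the ends of the alkene to the carbons of the azine. No pair of bonded atoms comes apart. C3-C10 drops to a single bond. C11-N4, C11-N7, N1-C5 and N2-C5 each drop to a single bond, and N4-N1 and N7-N2 each rise to a double bond. The product is one bicyclic molecule in which C11 and C5 are the bridgeheads, joined by three bridges of two atoms each: N4 and N1, N7 and N2, C3 and C10. The energies are electronic, in the gas phase; one set of geometries, optimised at B3LYP-D3(BJ)/def2-SVP, serves both levels; by reaction energy is meant the difference between the separate, relaxed molecules of the two sides. For this step the calculation gives a reaction energy of -21.3 kcal/mol at B3LYP-D3(BJ)/def2-SVP and of -15.1 kcal/mol at B3LYP-D3(BJ)/def2-TZVP; the shift is +6.2 kcal/mol. Over 586 counted steps of this class, shifts run from +5.1 kcal/mol to +7.5 kcal/mol in eight cases of ten, with a median of +6.0 kcal/mol; this step is among those counted and lies inside that span. Given a further step of the class, the class's rule gives that step's reaction energy at B3LYP-D3(BJ)/def2-TZVP as the one at B3LYP-D3(BJ)/def2-SVP plus 6.0 kcal/mol, with a margin of 1.5 kcal/mol (how far that span reaches from its median); such a margin covers the move from one level to the other and says nothing of the error left at the second. For this step the rule yields -21.3 kcal/mol plus 6.0 kcal/mol, that is -15.3 kcal/mol; the calculation at B3LYP-D3(BJ)/def2-TZVP has -15.1 kcal/mol, 0.2 kcal/mol away, inside the margin. For steps of this kind the more reliable ωB97M-V/def2-TZVP puts the reaction energy about 10 kcal/mol lower than B3LYP-D3(BJ)/def2-TZVP does, which would make it about -25 kcal/mol for this step.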